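`CC(C)/[CH:8]=[S+:2]/[O-:5].c1cncc([C:9]#[CH:4])c1`

The exam question: how high is the barrier of the step below, and how far does its value differ from one level of theory to another?

The ring in which the bonds change holds five atoms at the saddle point, C8, S2, O5, C4 and C9, and the step that passes through it is `CC(C)/[CH:8]=[S+:2]/[O-:5].c1cncc([C:9]#[CH:4])c1>>CC(C)[C@H:8]1[S:2][O:5][CH:4]=[C:9]1c1cccnc1`. As drawn, from left to right, this step is a 1,3-dipolar cycloaddition of a sulfine (a thiocarbonyl oxide) to an alkyne.

The structures say which atoms must meet. In the sulfine, C8 carries the isopropyl group and a hydrogen and is doubly bonded to S2, and S2 is bonded in turn to O5; as drawn, S2 has a formal positive charge and O5 a formal negative one. In the alkyne, C9 carries the pyridine ring and C4 is the terminal carbon with its hydrogen. Two bonds form, C8-C9 and O5-C4. C8-S2 drops to a single bond, and the triple bond C9-C4 becomes a double bond. In the drawn product, the isopropyl group stands on C8 and the pyridine ring on C9, while C4 carries O5.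

The saddle point and the minima on both sides were optimised at B3LYP-D3(BJ)/def2-SVP, and every other level is a single point on those geometries. What happens to the barrier on each of these other levels, and what are the resulting values? The level is B3LYP-D3(BJ)/def2-SVP in the gas phase and the energies are given in electronic energy, unless something else is named; a barrier is counted from the separated molecules.

Start with the shifts. The level taken up here keeps the basis set of the geometry's own level and has another functional: going from B3LYP-D3(BJ)/def2-SVP to PBE0-D3(BJ)/def2-SVP//B3LYP-D3(BJ)/def2-SVP, in electronic energy in the gas phase, moves the barrier, counted from the separated molecules, by 0.7 kcal/mol, which counts as about the same. The next level brings in another basis set: going from B3LYP-D3(BJ)/def2-SVP to B3LYP/6-31G(d)//B3LYP-D3(BJ)/def2-SVP, in electronic energy in the gas phase, raises the barrier, counted from the separated molecules, by 10.5 kcal/mol (this shift includes the effect of dropping the dispersion correction). The third has its own functional and its own basis set: going from B3LYP-D3(BJ)/def2-SVP to M06-2X/def2-TZVP//B3LYP-D3(BJ)/def2-SVP, in electronic energy in the gas phase, raises the barrier, counted from the separated molecules, by 11.9 kcal/mol.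

Now the barriers themselves, beginning at the geometry's own level, where the step has a barrier of 9.7 kcal/mol in electronic energy above the separated molecules at B3LYP-D3(BJ)/def2-SVP in the gas phase. In the order of the shifts, the calculation next yields a barrier of 9.0 kcal/mol in electronic energy above the separated molecules at PBE0-D3(BJ)/def2-SVP//B3LYP-D3(BJ)/def2-SVP in the gas phase. Then comes a barrier of 20.2 kcal/mol in electronic energy above the separated molecules at B3LYP/6-31G(d)//B3LYP-D3(BJ)/def2-SVP in the gas phase. The third of the other levels brings a barrier of 21.6 kcal/mol in electronic energy above the separated molecules at M06-2X/def2-TZVP//B3LYP-D3(BJ)/def2-SVP in the gas phase.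

What separates the two sides of the step, with `CC(C)[C@H]1SOC=C1c1cccnc1` as its end point? The geometry's own level assigns the step a reaction energy in electronic energy between the separate, relaxed molecules of the two sides at B3LYP-D3(BJ)/def2-SVP in the gas phase that comes to -66.1 kcal/mol. Next in the sequence stands a reaction energy in electronic energy between the separate, relaxed molecules of the two sides at PBE0-D3(BJ)/def2-SVP//B3LYP-D3(BJ)/def2-SVP in the gas phase that comes to -73.5 kcal/mol. Then the step has a reaction energy in electronic energy between the separate, relaxed molecules of the two sides at B3LYP/6-31G(d)//B3LYP-D3(BJ)/def2-SVP in the gas phase that comes to -54.2 kcal/mol. The sequence closes with a reaction energy in electronic energy between the separate, relaxed molecules of the two sides at M06-2X/def2-TZVP//B3LYP-D3(BJ)/def2-SVP in the gas phase that comes to -52.2 kcal/mol.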